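I start with the bonds. Two bonds have to be made in `N#C/[CH:7]=[CH:5]/[CH:1]=[CH2:6].CC[C:9]#[C:3]C(C)=O>>CC[C:9]1=[C:3](C(C)=O)[CH2:6][CH:1]=[CH:5][C@H:7]1C#N`: C6-C3 and C7-C9. No bond has to break outright, but several have to change.

I read the left side atom by atom. The open chain runs C7, C5, C1, C6, with C7 carrying the cyano group and C6 as the methylene end. In the other molecule, C3 carries the acetyl group and C9 carries the ethyl group. C6 meets C3 and C7 meets C9, so a ring of six carbons closes on the right side. C5-C7 drops to a single bond. C6-C1 drops to a single bond. C1-C5 rises to a double bond. C3-C9 is drawn triple on the left and double on the right.

At the saddle point the reacting atoms form a ring of six atoms. The step drawn here, read from left to right, is a Diels-Alder reaction with an alkyne as the dienophile. Turning an acyl group about its bond to the alkyne carbon can give more than one saddle point, and only one of them is given here, so its barrier is not shown to be the lowest; in a check of twelve reactions of ester and ketone alkynes (b3lyp-d3bj with def2-svp, three starts each, one group turned) two or three were found, the next about as high as the lowest on ten.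

The drawing gives me no heights. How high is this saddle point? How much energy separates the two sides? How far does each number differ from level to level?

I fix the ground. The saddle point and the minima on both sides were optimised at B3LYP-D3(BJ)/def2-SVP in the gas phase, and every other level I use is a single point on those geometries. One convention for what comes now: unless the sentence names something else, read every energy as electronic energy at B3LYP-D3(BJ)/def2-SVP in the gas phase and every barrier as measured from the separated molecules.

I begin with the level that produced the geometries, my reference. The saddle point carries a barrier of 13.5 kcal/mol at B3LYP-D3(BJ)/def2-SVP in the gas phase, in electronic energy, above the separated molecules. For the whole step the calculation finds a reaction energy of -56.9 kcal/mol at B3LYP-D3(BJ)/def2-SVP in the gas phase, in electronic energy, between the separate, relaxed molecules of the two sides.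

Now I keep the geometries and change the level. Next comes PBE0-D3(BJ)/def2-TZVP, whose basis set is of the same family as the reference. This saddle point now carries a barrier of 15.1 kcal/mol at PBE0-D3(BJ)/def2-TZVP//B3LYP-D3(BJ)/def2-SVP in the gas phase, in electronic energy, above the separated molecules. The whole step comes to a reaction energy of -59.4 kcal/mol at PBE0-D3(BJ)/def2-TZVP//B3LYP-D3(BJ)/def2-SVP in the gas phase, in electronic energy, between the separate, relaxed molecules of the two sides. What is the shift against my reference? In electronic energy in the gas phase, the change from B3LYP-D3(BJ)/def2-SVP to PBE0-D3(BJ)/def2-TZVP//B3LYP-D3(BJ)/def2-SVP raises the barrier, counted from the separated molecules, by 1.6 kcal/mol.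

Two levels remain, M06-2X/6-311+G(d,p) and ωB97X-D/6-311+G(d,p), and they share one basis set. I take them one functional at a time. With the former, the calculation arrives at a barrier of 17.8 kcal/mol at M06-2X/6-311+G(d,p)//B3LYP-D3(BJ)/def2-SVP in the gas phase, in electronic energy, above the separated molecules. Across the step I get a reaction energy of -55.7 kcal/mol at M06-2X/6-311+G(d,p)//B3LYP-D3(BJ)/def2-SVP in the gas phase, in electronic energy, between the separate, relaxed molecules of the two sides. I check the shift again. In electronic energy in the gas phase, the change from B3LYP-D3(BJ)/def2-SVP to M06-2X/6-311+G(d,p)//B3LYP-D3(BJ)/def2-SVP raises the barrier, counted from the separated molecules, by 4.3 kcal/mol.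

One level is left. Here the saddle point carries a barrier of 20.0 kcal/mol at ωB97X-D/6-311+G(d,p)//B3LYP-D3(BJ)/def2-SVP in the gas phase, in electronic energy, above the separated molecules. The two sides stand at a reaction energy of -57.3 kcal/mol at ωB97X-D/6-311+G(d,p)//B3LYP-D3(BJ)/def2-SVP in the gas phase, in electronic energy, between the separate, relaxed molecules of the two sides. One last shift to write down. In electronic energy in the gas phase, the change from B3LYP-D3(BJ)/def2-SVP to ωB97X-D/6-311+G(d,p)//B3LYP-D3(BJ)/def2-SVP raises the barrier, counted from the separated molecules, by 6.5 kcal/mol.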